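In `COC(=O)[C:7]1=[CH:1]C[CH:4]=[CH:9]1.FC(F)C[CH:5]=[O:3]>>COC(=O)[C:7]1=[CH:9][C@@H:4]2C[C@H:1]1[O:3][C@@H:5]2CC(F)F`, the ester group sits on C7 of the five-membered ring, and C7 is joined to C1 and C9, while the aldehyde carbon C5 bears a difluoroethyl side chain and is double-bonded to O3. As drawn, from left to right, this step is a hetero-Diels-Alder reaction of a diene with a heterodienophile. C4-C5 and C1-O3 form. C9-C7 rises to a double bond. C4-C9, C7-C1 and C5-O3 each drop to a single bond. At the transition state the reacting atoms form a ring of six atoms, and the path is endo.

From the structures one would expect the carbonyl group to be a poor partner for the diene, since its pi bond should be strong. The forecaster reasoned that the ester group on C7 would lower the reactivity of the diene toward an electron-poor carbonyl partner. It thought that C1 would be somewhat electron-poor and, mistakenly, that this would be unfavorable for bonding to the nucleophilic oxygen, when an electron-poor carbon is in fact a favorable match for a nucleophile. The forecaster thought the fluorine atoms would make the carbonyl more electrophilic, which would help a little at C4-C5. The forecaster argued that the ring would carry no conformational penalty. The forecaster judged these factors against one another for its figure on the barrier. The forecaster reasoned that trading the carbonyl pi bond and the diene for two sigma bonds and a double bond conjugated with the ester group would release energy. It argued that the strong carbonyl pi bond would reduce that gain.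

To put figures on this step, the level is ωB97M-V/def2-TZVP//B3LYP-D3(BJ)/def2-SVP in the gas phase, the energies are given in electronic energy and a barrier is counted from the separated molecules, unless something else is named. The calculation finds an 18.8 kcal/mol barrier at ωB97M-V/def2-TZVP//B3LYP-D3(BJ)/def2-SVP in the gas phase, in electronic energy, above the separated molecules. The blind forecast of 27.0 kcal/mol for the barrier in electronic energy above the separated molecules at ωB97M-V/def2-TZVP//B3LYP-D3(BJ)/def2-SVP in the gas phase was 8.2 kcal/mol too high.

The bare electronic energy is only the first way of stating the climb. Zero-point energy brings a 21.3 kcal/mol barrier at ωB97M-V/def2-TZVP//B3LYP-D3(BJ)/def2-SVP in the gas phase, in electronic energy with zero-point energy, above the separated molecules. Enthalpy brings a 20.3 kcal/mol barrier at ωB97M-V/def2-TZVP//B3LYP-D3(BJ)/def2-SVP in the gas phase, in enthalpy, above the separated molecules. The free energy of activation is the free-energy difference between the transition state and the starting point of the count, the quantity that enters the rate of the step. For this step the free energy comes to a 35.1 kcal/mol barrier at ωB97M-V/def2-TZVP//B3LYP-D3(BJ)/def2-SVP in the gas phase, in free energy (harmonic, 1 atm), above the separated molecules. The treatment of the low modes gives a 35.9 kcal/mol barrier at ωB97M-V/def2-TZVP//B3LYP-D3(BJ)/def2-SVP in the gas phase, in free energy (low modes after Grimme, 1 atm), above the separated molecules. The standard state comes next, with a 33.2 kcal/mol barrier at ωB97M-V/def2-TZVP//B3LYP-D3(BJ)/def2-SVP in the gas phase, in free energy (harmonic, 1 M), above the separated molecules. Both changes applied give a 34.0 kcal/mol barrier at ωB97M-V/def2-TZVP//B3LYP-D3(BJ)/def2-SVP in the gas phase, in free energy (low modes after Grimme, 1 M), above the separated molecules.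

The second starting point is the complex that the two molecules form at the reactant end of the path. From that minimum the climb is a 25.1 kcal/mol barrier at ωB97M-V/def2-TZVP//B3LYP-D3(BJ)/def2-SVP in the gas phase, in electronic energy, above the complex of the two partners. The free energy from that minimum is a 28.5 kcal/mol barrier at ωB97M-V/def2-TZVP//B3LYP-D3(BJ)/def2-SVP in the gas phase, in free energy (harmonic, 1 M), above the complex of the two partners. Counted from the complex of the two partners the barrier in electronic energy at B3LYP-D3(BJ)/def2-SVP in the gas phase is 10.2 kcal/mol higher than counted from the separated molecules. The depth of the complex is no sharp number here: in a double-zeta basis close partners borrow each other's basis functions, and that lowers both the complex and the transition state by a few kcal/mol against the separated molecules.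

The step ends with a -6.1 kcal/mol reaction energy at ωB97M-V/def2-TZVP//B3LYP-D3(BJ)/def2-SVP in the gas phase, in electronic energy, between the minima at the two ends of the path. The path also carries a -1.0 kcal/mol reaction energy at B3LYP-D3(BJ)/def2-SVP in the gas phase, in electronic energy, between the minima at the two ends of the path. The step also has a -14.6 kcal/mol reaction energy at ωB97M-V/def2-TZVP//B3LYP-D3(BJ)/def2-SVP in the gas phase, in electronic energy, between the separate, relaxed molecules of the two sides. The blind forecast of -13.0 kcal/mol for the reaction energy in electronic energy between the separate, relaxed molecules of the two sides at ωB97M-V/def2-TZVP//B3LYP-D3(BJ)/def2-SVP in the gas phase was 1.6 kcal/mol too high, which counts as a hit.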